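`CC(=O)[C:7]([C:5](C)=[CH2:2])=[N+:8]=[N-:1]`

Which bonds have to be made and which have to be broken between C2 and N1 in `CC(=O)[C:7]([C:5](C)=[CH2:2])=[N+:8]=[N-:1]>>CC(=O)[C:7]1=[C:5](C)[CH2:2][N:1]=[N:8]1`? As drawn, from left to right, this step is a 1,5-electrocyclisation of a vinyldiazo compound to a 3H-pyrazole. What do you have on the left? An open chain. C7 carries the diazo group, with N8 bound to it, formally positive, and N1 at the end, formally negative. C7 also bears an acetyl group and C5. C5 bears a methyl group and is double-bonded to C2, a methylene end. And on the right? A neutral five-membered ring, holding two adjacent nitrogen atoms joined by a double bond, and a carbon-carbon double bond in the ring as well. Now the bonds. C2-N1 is the one new bond, and it closes the ring. C2-C5 and C7-N8 each drop to a single bond, and C5-C7 rises to a double bond. Which bond is gone? None: as drawn, no pair of bonded atoms comes apart. Each reaction energy is taken between the reactant and the product, each at its lowest located minimum; the comparison is of electronic energies in the gas phase; the two levels differ in how the energy is computed, not in the structures: the geometries are those of B3LYP-D3(BJ)/def2-SVP. This step's reaction energy reads -5.7 kcal/mol at B3LYP-D3(BJ)/def2-SVP and -12.1 kcal/mol at ωB97M-V/def2-TZVP; that is a shift of -6.4 kcal/mol. Over 97 counted steps of this class, the same change of level shifts the reaction energy by -6.7 kcal/mol in the median, by -7.8 kcal/mol to -5.7 kcal/mol in eight of ten; this step is among those counted and lies inside that span. For a further step in this class, the reaction energy at ωB97M-V/def2-TZVP is estimated as the one at B3LYP-D3(BJ)/def2-SVP less 6.7 kcal/mol; 1.1 kcal/mol is the margin, that span's farthest reach from its median; the margin tells how well the one level can stand in for the other in this class, not how accurate either is. Worked on this step, -5.7 kcal/mol less 6.7 kcal/mol makes -12.4 kcal/mol, against -12.1 kcal/mol at ωB97M-V/def2-TZVP, a gap of 0.3 kcal/mol, inside the margin.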